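`N#C[C-:9]=[N+:5]=[O:13].[CH:3]#[CH:4]>>N#C[c:9]1[cH:3][cH:4][o:13][n:5]1` is the first reaction of this case, and `C=C[N+:6](=[CH2:2])[CH2-:11].N[CH:7]=O>>C=C[N:6]([CH3:2])[CH2:11][C:7](N)=O` is the second reaction. Do the barriers of these reactions keep their order, and the distance between them, on the way from the electronic energy to the free energy?

One partner of the first reaction is `N#C[C-:9]=[N+:5]=[O:13]`. Its chain of three reacting atoms runs from C9 through N5 to O13. C9 is drawn with a formal negative charge and bears a cyano group. N5 is drawn with a formal positive charge and with a double bond to each of its neighbours. O13 is the terminal atom of the chain. The other partner is ethyne, `[CH:3]#[CH:4]`, whose carbons C3 and C4 are joined by a triple bond and carry one hydrogen each. Two bonds form. C9-C3 forms between the charged carbon and one ethyne carbon, and C4-O13 forms between the other ethyne carbon and the oxygen. No bond of either partner breaks, and every hydrogen stays on the carbon that held it at the start. The product `N#C[c:9]1[cH:3][cH:4][o:13][n:5]1` is an isoxazole, a ring of five atoms made of three carbons, one nitrogen and one oxygen, with the cyano group still on C9. What is there at the end and was absent at the start is the ring itself; the formal charges of the drawing are gone.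

One partner of the second reaction is `C=C[N+:6](=[CH2:2])[CH2-:11]`. N6 is drawn with a formal positive charge and has three carbon neighbours. These are the methylene carbon C2, joined by a double bond, the methylene carbon C11, drawn with a formal negative charge and joined by a single bond, and a vinyl group that is drawn alike on both sides of the arrow. The other partner is formamide, `N[CH:7]=O`. Its carbonyl carbon C7 bears an amino group, the carbonyl oxygen and the hydrogen H7. Two bonds form and one breaks. C11-C7 forms between the charged methylene carbon and the carbonyl carbon. C7-H7 breaks and C2-H7 forms, which moves H7 from the carbonyl carbon to the other methylene carbon and turns C2 into a methyl carbon. C2-N6 drops to a single bond. The product `C=C[N:6]([CH3:2])[CH2:11][C:7](N)=O` is a neutral amine in which N6 holds the vinyl group, the methyl group and the methylene carbon C11, and C11 now carries a primary amide group. The product contains no ring.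

Read side by side, the drawings have several features in common. Each reaction has one partner with a unit of three atoms, a positively charged nitrogen in the middle and a negatively charged carbon at one end, and each product is drawn free of formal charges. In both, the reacting atoms form a ring of five atoms at the transition state. In the first reaction these five are carbon, nitrogen and oxygen atoms, and the ring remains in the product; in the second reaction one of the five is a hydrogen, and the product is an open chain. The partners differ too: a hydrocarbon with a triple bond on one side, an amide on the other. The substituents on the three-atom units, a cyano group and a vinyl group, differ also. On the point that the comparison follows, in the second reaction a hydrogen is among the atoms whose bonds form or break, in the first reaction none is; both start from two molecules and end as one.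

Next come the barriers. All barriers here stand at ωB97M-V/def2-TZVP on geometries from B3LYP-D3(BJ)/def2-SVP in the gas phase; each barrier is counted from the separated molecules. The frequencies at B3LYP-D3(BJ)/def2-SVP give the zero-point and thermal terms; the temperature is 298.15 K. The first reaction's barrier in kcal/mol: electronic energy 13.3; with zero-point energy 13.5; enthalpy 12.7; free energy (harmonic, 1 atm) 21.7; free energy (low modes after Grimme, 1 M) 19.8. For the second reaction, in kcal/mol: 13.1 in electronic energy, 13.1 with zero-point energy, 12.3 as an enthalpy, 24.4 as a free energy (harmonic, 1 atm), 23.2 as a free energy (low modes after Grimme, 1 M).

What does the zero-point energy do to each barrier? Adding zero-point energy moves the first reaction's barrier by +0.2 kcal/mol and the second's by 0.0 kcal/mol: about the same step in both. What happens between enthalpy and free energy? Going from enthalpy to free energy (harmonic, 1 atm) moves the second reaction's barrier by +12.1 kcal/mol and the first reaction's by +9.0 kcal/mol: the second reaction's step is the higher by 3.1 kcal/mol. How does each zero-point step stand among computed reactions of its own kind? Among the 328 computed reactions from two molecules with no hydrogen among the atoms whose bonds form or break the zero-point step has a median of +1.4 kcal/mol and its first and last tenth at +0.2 kcal/mol and +2.2 kcal/mol: the first reaction's, +0.2 kcal/mol, lies between these two tenths. 0.0 kcal/mol is the second reaction's zero-point step; the 974 computed reactions from two molecules with a hydrogen among the atoms whose bonds form or break have a median of -0.7 kcal/mol, with the first tenth at -3.1 kcal/mol and the last at +1.7 kcal/mol: it lies between the two tenths. What does the change of standard state contribute? Moving the standard state from 1 atm to 1 M lowers both free-energy barriers by 1.9 kcal/mol at 298.15 K (RT ln 24.46): in each reaction two molecules become one saddle point. What, then, of order and distance at the two ends of the series? In electronic energy the two barriers lie within 1.0 kcal/mol of each other; in free energy (low modes after Grimme, 1 M) the second reaction's is the higher by 3.4 kcal/mol. And among pairs of this kind? This pair's two zero-point steps are about the same; in 74 of 100 pairs of this kind the zero-point step is the lower where a hydrogen is among the atoms whose bonds form or break.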